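Start with what sits where in `COC(=O)c1ccc(/[C:5](=[CH:8]/[CH:3]=[CH2:9])[CH:1]=[CH2:7])cc1>>COC(=O)c1ccc([C:5]2=[CH:1][CH2:7][CH2:9][CH:3]=[CH:8]2)cc1`. C5 carries the aryl ring, whose ester group stands para to the chain. C7 and C9, the two chain ends, are bare methylene carbons, and C1, C3 and C8 carry only hydrogen. Comparing the two sides, C9-C7 forms. C1-C7 drops to a single bond, C9-C3 drops to a single bond and C8-C5 drops to a single bond. C5-C1 rises to a double bond and C3-C8 rises to a double bond. The product is a six-membered ring holding two double bonds, with the aryl ring on one of the alkene carbons.

The step drawn here, read from left to right, is a 6 pi electrocyclic ring closure.

The forecaster reasoned that both methylene ends must turn and that the chain must fold before they can meet. It reasoned that an extended reactant would have to coil up first. That cost was thought to be part of the climb. The forecaster judged that the aryl ring would do little electronically. It expected the remote ester group to change matters only marginally. The forecaster concluded that the barrier should lie close to that of the parent triene.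

On the energy of the whole step, the forecaster reasoned that a new carbon-carbon single bond is worth more than the pi bond given up. Some lost conjugation should cost a little, but the closure should still run clearly downhill. The aryl ring would keep its conjugation in the product, so it should neither help nor hurt much.

Turning to the calculation, here the level is ωB97M-V/def2-TZVP//B3LYP-D3(BJ)/def2-SVP in the gas phase, energies are told in electronic energy and a barrier is measured from the reactant at its lowest located minimum, save where something else is named. The closure needs a barrier of 29.3 kcal/mol at ωB97M-V/def2-TZVP//B3LYP-D3(BJ)/def2-SVP in the gas phase, in electronic energy, above the reactant at its lowest located minimum. As for the height of the climb, the blind forecast of 31.0 kcal/mol for the barrier in electronic energy above the reactant at its lowest located minimum at ωB97M-V/def2-TZVP//B3LYP-D3(BJ)/def2-SVP in the gas phase proved 1.7 kcal/mol too high, which counts as a hit.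

The same geometries can go through other methods. With the saddle point and the minima on both sides kept as optimised at B3LYP-D3(BJ)/def2-SVP, the barrier in electronic energy above the reactant at its lowest located minimum in the gas phase comes to 26.6 kcal/mol at B3LYP-D3(BJ)/def2-SVP, 29.3 kcal/mol at M06-2X/def2-TZVP, 25.3 kcal/mol at PBE0-D3(BJ)/def2-SVP, 25.9 kcal/mol at PBE0-D3(BJ)/def2-TZVP and 29.3 kcal/mol at ωB97M-V/def2-TZVP. Each method can then be set against the one that produced the geometries. With B3LYP-D3(BJ)/def2-SVP as the reference, M06-2X/def2-TZVP//B3LYP-D3(BJ)/def2-SVP gives a barrier, counted from the reactant at its lowest located minimum, that is 2.7 kcal/mol higher, in electronic energy in the gas phase. In the second comparison, with B3LYP-D3(BJ)/def2-SVP as the reference, PBE0-D3(BJ)/def2-SVP//B3LYP-D3(BJ)/def2-SVP gives a barrier, counted from the reactant at its lowest located minimum, that is 1.3 kcal/mol lower, in electronic energy in the gas phase. In the third, with B3LYP-D3(BJ)/def2-SVP as the reference, PBE0-D3(BJ)/def2-TZVP//B3LYP-D3(BJ)/def2-SVP moves the barrier, counted from the reactant at its lowest located minimum, by no more than 0.7 kcal/mol, in electronic energy in the gas phase: the two values count as about the same.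

Last comes the solvent, which any synthetic chemist will ask about, in four continuum settings. The barrier, counted from the reactant at its lowest located minimum, moves by 0.1 kcal/mol on the way from the gas phase into a conductor-like polarizable continuum model of acetonitrile, at B3LYP-D3(BJ)/def2-SVP, in electronic energy: the two values count as about the same. Next, the barrier, counted from the reactant at its lowest located minimum, moves by 0.9 kcal/mol on the way from the gas phase into the SMD (solvation model based on density) continuum model of acetonitrile, at B3LYP-D3(BJ)/def2-SVP, in electronic energy: the two values count as about the same. Then the barrier, counted from the reactant at its lowest located minimum, moves by 0.0 kcal/mol on the way from the gas phase into a conductor-like polarizable continuum model of toluene, at B3LYP-D3(BJ)/def2-SVP, in electronic energy: the two values count as about the same. Finally, the barrier, counted from the reactant at its lowest located minimum, moves by 0.8 kcal/mol on the way from the gas phase into the SMD (solvation model based on density) continuum model of toluene, at B3LYP-D3(BJ)/def2-SVP, in electronic energy: the two values count as about the same.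

Now to where the step leads. The closure ends with a reaction energy of -26.8 kcal/mol at ωB97M-V/def2-TZVP//B3LYP-D3(BJ)/def2-SVP in the gas phase, in electronic energy, between the minima at the two ends of the path. The path also carries a reaction energy of -25.9 kcal/mol at B3LYP-D3(BJ)/def2-SVP in the gas phase, in electronic energy, between the minima at the two ends of the path. The step delivers a reaction energy of -21.0 kcal/mol at ωB97M-V/def2-TZVP//B3LYP-D3(BJ)/def2-SVP in the gas phase, in electronic energy, between the reactant and the product, each at its lowest located minimum. The blind forecast of -19.0 kcal/mol for the reaction energy in electronic energy between the reactant and the product, each at its lowest located minimum at ωB97M-V/def2-TZVP//B3LYP-D3(BJ)/def2-SVP in the gas phase proved 2.0 kcal/mol too high, which counts as a hit.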